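Look at the two molecules, class, and ask what sits where. On one side you have `c1ccc([C:4]#[N+:1][S-:6])cc1`, on the other `C[Si](C)(C)[C:3]#[CH:9]`. In the molecule with the phenyl group, that ring stands on C4, C4 is joined to N1, and N1 is joined to S6. N1 carries the formal positive charge and S6 the formal negative one. In the partner, a triple bond joins C3 and C9. C3 carries the trimethylsilyl group, and C9 carries just a hydrogen.

What does that mean for you? The two ends of the triple bond are different, and the two ends of the chain C4, N1, S6 are different too. Which carbon meets C4, and which meets S6? There are two answers, and each one is a path.

Take the substituted carbon at carbon path, `c1ccc([C:4]#[N+:1][S-:6])cc1.C[Si](C)(C)[C:3]#[CH:9]>>C[Si](C)(C)[c:3]1[c:4](-c2ccccc2)[n:1][s:6][cH:9]1`. Here C4-C3 and S6-C9 form. In the product, `C[Si](C)(C)[c:3]1[cH:9][s:6][n:1][c:4]1-c1ccccc1`, C3 and C4 are neighbours in the ring, each with its group, and the hydrogen-bearing C9 is bonded to S6.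

Now take the substituted carbon at sulfur path, `c1ccc([C:4]#[N+:1][S-:6])cc1.C[Si](C)(C)[C:3]#[CH:9]>>C[Si](C)(C)[c:3]1[s:6][n:1][c:4](-c2ccccc2)[cH:9]1`. Here C4-C9 and S6-C3 form. In its product, `C[Si](C)(C)[c:3]1[cH:9][c:4](-c2ccccc2)[n:1][s:6]1`, C3 is bonded to S6, and C9 stands between C3 and C4.

Count the atoms in either product and you find a five-membered ring of three carbons, one nitrogen and one sulfur. Each path forms two bonds, and the same atoms of the phenyl-bearing molecule take part in both. The paths differ only in how the two ends of the triple bond are paired with C4 and S6.

That leaves three questions open. What do the two transition states look like? How high is each barrier? Which path does the calculation favour?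

Begin with the substituted carbon at carbon path. Its optimised transition state has 2.37 Å for C4-C3 and 2.65 Å for S6-C9 at the transition state of the substituted carbon at carbon path. Distances alone give you no scale, and you also want a measure of bonding: the bond orders are of Wiberg's kind, in the IAO basis, at B3LYP-D3(BJ)/def2-SVP. On that measure, C4-C3 has covered 18% of the way to its product bond order at the transition state of the substituted carbon at carbon path, and S6-C9 has covered 20% of the way to its product bond order.

Turn now to the substituted carbon at sulfur path. Its transition state has 2.24 Å for C4-C9 and 2.90 Å for S6-C3 at the transition state of the substituted carbon at sulfur path. Here C4-C9 has covered 21% of the way to its product bond order, and S6-C3 has covered 16% of the way to its product bond order.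

How high are the barriers, then? You need the convention for the energies: unless something else is named, an energy here is an electronic energy at ωB97M-V/def2-TZVP on geometries from B3LYP-D3(BJ)/def2-SVP in the gas phase and a barrier is counted from the separated molecules. Now set the two paths side by side: going from the substituted carbon at sulfur path to the substituted carbon at carbon path raises the barrier in electronic energy above the separated molecules at ωB97M-V/def2-TZVP//B3LYP-D3(BJ)/def2-SVP in the gas phase by 1.1 kcal/mol, from 8.8 kcal/mol to 9.9 kcal/mol.

What is the verdict on the pair? The substituted carbon at sulfur path is favoured over the substituted carbon at carbon path, of the paths computed.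

What sets the two transition states apart? Start with the balance between the new bonds on the substituted carbon at carbon path. Does one of them run ahead of the other? At the transition state of the substituted carbon at carbon path, S6-C9 and C4-C3 are about equally far along.

Where do the transition states stand along their paths? The transition state is early in both paths.

And what about the two products, the far side of each path? The reaction energy in electronic energy between the separate, relaxed molecules of the two sides at ωB97M-V/def2-TZVP//B3LYP-D3(BJ)/def2-SVP in the gas phase on the substituted carbon at sulfur path, -82.0 kcal/mol, is lower than that on the substituted carbon at carbon path, -79.1 kcal/mol.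

Finally, how much does the gap between the barriers depend on the method? Put the barriers from the geometry calculations beside the ones you have seen: the barrier in electronic energy above the separated molecules at B3LYP-D3(BJ)/def2-SVP in the gas phase on the substituted carbon at sulfur path, 3.5 kcal/mol, is lower than that on the substituted carbon at carbon path, 6.2 kcal/mol.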